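At the reactant end of the path every bond stands as drawn: `CCC[C:4]#[N+:1][S-:2].c1csc([CH:9]=[CH2:7])c1>>CCC[C:4]1=[N:1][S:2][C@H:9](c2cccs2)[CH2:7]1`. As drawn, from left to right, this step is a 1,3-dipolar cycloaddition of a nitrile sulfide to an alkene. Read the left partner atom by atom and trust nothing beyond the drawing. C4 carries the propyl chain and a triple bond to N1, and N1 is bonded to S2, which has no other bond. In the right-hand partner, C9 holds the thiophene ring through the ring carbon next to sulfur, and C7 is the terminal methylene, joined to C9 by a double bond.

Now the drawn product. It holds a five-membered ring. Two bonds form, C4-C7 and S2-C9. C7-C9 drops to a single bond. C4-N1 is triple on the left and double on the right. The propyl chain stays on C4 and the thiophene ring on C9. That much the drawing vouches for; when each bond changes, and at what price, it leaves open.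

Fix the yardsticks at the outset: barriers are counted from the complex of the two partners; unless something else is named they are given in electronic energy, in the gas phase, at B3LYP-D3(BJ)/def2-SVP. Likewise, bond orders are Wiberg bond orders in the IAO basis and charges are IAO charges.

Look at C4 and C7, then at S2 and C9: how long are the two new bonds, and what is the energy? 25% into the stretch of the path in which the bonds change, the electronic energy at B3LYP-D3(BJ)/def2-SVP in the gas phase stands at 12.9 kcal/mol above the complex of the two partners; C4-C7 is 2.20 Å long (bond order 0.29), S2-C9 is 2.95 Å long (0.18).

How high is the barrier? The calculation gives a barrier of 12.8 kcal/mol in electronic energy above the complex of the two partners at B3LYP-D3(BJ)/def2-SVP in the gas phase. Beside it stands a barrier of 17.1 kcal/mol in electronic energy above the complex of the two partners at ωB97M-V/def2-TZVP//B3LYP-D3(BJ)/def2-SVP in the gas phase.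

Where does the transition state lie? The transition state lies at 26% of the stretch of the path in which the bonds change. Is that position early or late, judged by the bonds? Judged by how far the bond changes have come, the transition state is early. How many stages has the path? The path has a single stage.

Do C4-C7 and S2-C9 change together or one after the other? Along the path C4-C7 changes before S2-C9. Where does each change come to its midpoint? C4-C7 is half changed at 35% of the stretch of the path in which the bonds change, and S2-C9 is half changed at 54% of that stretch.

Check C4-C7 and S2-C9 again: how long are they now, and what has become of the energy? 99% into the stretch of the path in which the bonds change, the electronic energy at B3LYP-D3(BJ)/def2-SVP in the gas phase stands at 24.2 kcal/mol below the complex of the two partners; C4-C7 is 1.53 Å long (bond order 0.98), S2-C9 is 2.09 Å long (0.82).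

The point at 99% of that stretch is not the path's end: its energy stands 5.6 kcal/mol above the minimum at the product end of the path. In the calculation the step has a -29.8 kcal/mol reaction energy in electronic energy between the minima at the two ends of the path at B3LYP-D3(BJ)/def2-SVP in the gas phase. B3LYP-D3(BJ)/def2-SVP puts this step's reaction energy too high: on the same geometries ωB97M-V/def2-TZVP gives -38.9 kcal/mol.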